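Student: What happens to the bonds when this bromine-bearing boron compound meets this alkyne?

Tutor: Let us read the drawing together: `FC(F)(F)[C:2]#[CH:6].C[B:1](Br)[Br:9]>>C[B:1](Br)/[C:2](C(F)(F)F)=[CH:6]\[Br:9]`. The alkyne has the trifluoromethyl group on C2, the inner carbon, and a hydrogen on C6, the end carbon, and these two carbons share the triple bond. Boron, B1, carries a methyl group and two bromines, so it has three neighbours on the left of the arrow. Br9 is the bromine that ends up on C6. On the right of the arrow, C2 holds the trifluoromethyl group, C6 and B1, while C6 holds its hydrogen, C2 and Br9. The methyl group and the other bromine stay on B1, which again has three neighbours, now with C2 in the place of Br9. So two bonds form, C2-B1 and C6-Br9, and one breaks, B1-Br9. The carbon-carbon link C2-C6 is drawn triple on the left and double on the right. The drawing names the atoms; the heights come from the calculation.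

As drawn, from left to right, this step is a haloboration of an alkyne, boron and the halogen adding to one side over four centres.

For all that comes below, unless the sentence names something else, read every energy as electronic energy at B3LYP-D3(BJ)/def2-SVP in the gas phase and every barrier as measured from the complex of the two partners. Likewise, bond orders are Wiberg bond orders in the IAO basis and charges are IAO charges.

Walking along the path from the reactant end, look at C2-B1, C6-Br9 and B1-Br9. 25% into the stretch of the path in which the bonds change, the electronic energy at B3LYP-D3(BJ)/def2-SVP in the gas phase stands at 18.9 kcal/mol above the complex of the two partners; C2-B1 is 1.88 Å long (bond order 0.45), C6-Br9 is 2.76 Å long (0.10), B1-Br9 is 2.06 Å long (0.89).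

How high is the barrier? In the calculation the climb comes out as a 19.0 kcal/mol barrier at B3LYP-D3(BJ)/def2-SVP in the gas phase, in electronic energy, above the complex of the two partners, with a 20.2 kcal/mol barrier at ωB97M-V/def2-TZVP//B3LYP-D3(BJ)/def2-SVP in the gas phase, in electronic energy, above the complex of the two partners beside it.

Where on the path does the transition state lie? 27% of the stretch of the path in which the bonds change lies before the transition state.

How far have the three bonds come there? At the transition state the three forming and breaking bonds stand, on average, at 32% of their change in bond order; under 40% counts as early and over 60% as late, so it is early; the per cent of the stretch measures something else, the place on the way.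

Now look again at C6-Br9 and B1-Br9, the two bonds of Br9, and at C2-B1. 76% into the stretch of the path in which the bonds change, the electronic energy at B3LYP-D3(BJ)/def2-SVP in the gas phase stands at 6.2 kcal/mol below the complex of the two partners; C2-B1 is 1.57 Å long (bond order 0.91), C6-Br9 is 2.00 Å long (0.97), B1-Br9 is 2.61 Å long (0.22). At 76% of that stretch the path is not yet at its end: the energy there lies 16.6 kcal/mol above the minimum at the product end of the path. The step as a whole has a reaction energy of -22.8 kcal/mol at B3LYP-D3(BJ)/def2-SVP in the gas phase, in electronic energy, between the minima at the two ends of the path.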